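Question: how high is the barrier of the step below, and how does that figure depend on the kind of energy quoted?

In the diene `Cl[C:8]([CH:1]=[CH2:4])=[CH2:6]` a chlorine atom sits on C8, which is bonded to the methylene end C6 and to C1, and C1 in turn carries the second methylene end, C4. In the thiocarbonyl compound `CC[C:7](C)=[S:5]` the carbon C7 bears a methyl and an ethyl group and is double-bonded to the sulfur S5. The two molecules give `CC[C@:7]1(C)[CH2:6][C:8](Cl)=[CH:1][CH2:4][S:5]1`. As drawn, from left to right, this step is a hetero-Diels-Alder reaction of a diene with a thiocarbonyl compound. Two bonds form, C6-C7 and C4-S5, so a ring of six atoms closes in the product: S5, C4, C1, C8, C6 and C7. The chlorine stays on C8, and C7 keeps its methyl and ethyl groups. Within the ring, C8-C1 rises to a double bond, while C6-C8, C1-C4 and C7-S5 each drop to a single bond.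

How high does the saddle point between these two ends stand? Energies are given in electronic energy at ωB97M-V/def2-TZVP//B3LYP-D3(BJ)/def2-SVP in the gas phase and a barrier is counted from the separated molecules, unless something else is named. The transition state is exo, with the ethyl group as reference, and its reacting atoms form a ring of six atoms. For it the calculation finds a barrier that comes to 13.2 kcal/mol above the separated molecules, in electronic energy at ωB97M-V/def2-TZVP//B3LYP-D3(BJ)/def2-SVP in the gas phase.

Does this number stay put once the vibrations of the molecules enter? The zero-point term brings a barrier that comes to 14.7 kcal/mol above the separated molecules, in electronic energy with zero-point energy at ωB97M-V/def2-TZVP//B3LYP-D3(BJ)/def2-SVP in the gas phase. For enthalpy, the saddle point carries a barrier that comes to 14.1 kcal/mol above the separated molecules, in enthalpy at ωB97M-V/def2-TZVP//B3LYP-D3(BJ)/def2-SVP in the gas phase. Next comes free energy, with a barrier that comes to 28.1 kcal/mol above the separated molecules, in free energy (harmonic, 1 atm) at ωB97M-V/def2-TZVP//B3LYP-D3(BJ)/def2-SVP in the gas phase. How much hangs on the treatment of the low modes? Treated after Grimme, they lead to a barrier that comes to 28.5 kcal/mol above the separated molecules, in free energy (low modes after Grimme, 1 atm) at ωB97M-V/def2-TZVP//B3LYP-D3(BJ)/def2-SVP in the gas phase.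

The standard state is the reference concentration at which every species is taken when a free energy is quoted, here either a fixed gas pressure or a fixed molarity. What happens when the reference changes to the molar one? The harmonic treatment then gives a barrier that comes to 26.2 kcal/mol above the separated molecules, in free energy (harmonic, 1 M) at ωB97M-V/def2-TZVP//B3LYP-D3(BJ)/def2-SVP in the gas phase. The low-mode treatment gives a barrier that comes to 26.6 kcal/mol above the separated molecules, in free energy (low modes after Grimme, 1 M) at ωB97M-V/def2-TZVP//B3LYP-D3(BJ)/def2-SVP in the gas phase.

Where does the step lead? The step shows a reaction energy that comes to -34.7 kcal/mol between the minima at the two ends of the path, in electronic energy at ωB97M-V/def2-TZVP//B3LYP-D3(BJ)/def2-SVP in the gas phase. The path has a reaction energy that comes to -30.7 kcal/mol between the minima at the two ends of the path, in electronic energy at B3LYP-D3(BJ)/def2-SVP in the gas phase.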